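`FC(F)C[CH:6]=[O+:7][BH3-:5]`

The reacting carbon C6 carries one hydrogen and a methylene group, and that methylene group is bonded in turn to a difluoromethyl group, whose carbon bears two fluorine atoms and one hydrogen. The fluorine atoms therefore stand on the second carbon along the chain from C6, and neither of them sits on a reacting atom. The third neighbour of C6 is O7, joined to it by a double bond and drawn with a formal positive charge. O7 is also bonded to B5, which is drawn with a formal negative charge and bears three hydrogens, one of them H5. O7 carries no further group, and B5 carries nothing but O7 and its hydrogens. B5 and C6 are both attached to O7 and are not bonded to each other. The reaction as drawn is `FC(F)C[CH:6]=[O+:7][BH3-:5]>>FC(F)C[CH2:6][O:7][BH2:5]`.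

As drawn, from left to right, this step is a hydride shift from boron to carbon in the Lewis adduct of a borane and a carbonyl compound.

The reactant `[BH3-:5][O+:7]=[CH:6]CC(F)F` is one neutral molecule with two opposite formal charges, on O7 and on B5, and the aldehyde carbon C6 is still part of a carbon-oxygen double bond. In the step, H5 moves from B5 to C6, across the O7 that links them. The new bond H5-C6 forms, and B5-H5 breaks. These are the one bond that forms and the one that breaks as drawn. C6-O7 drops to a single bond. B5-O7 is drawn as a single bond on both sides of the arrow. The product `[BH2:5][O:7][CH2:6]CC(F)F` carries no formal charge. Its C6 now bears two hydrogens, the former H5 and the one it had from the start, along with the methylene group and O7. Its O7 has two single bonds, one to C6 and one to B5, and its B5 bears two hydrogens and O7. The chain of carbons with its difluoromethyl end comes through the step intact, and the carbon-fluorine bonds stand outside the set of bonds that change. The whole event thus plays out among four atoms: H5, B5, O7 and C6.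

At B3LYP-D3(BJ)/def2-SVP in the gas phase: electronic energies, counted from the minimum at the reactant end of the path; a bond's progress is the share made of its change in Wiberg bond order between the path's two ends. This step's barrier is 14.2 kcal/mol and its reaction energy -40.7 kcal/mol. The saddle point has H5-C6 at 2.13 Å (bond order 0.05) and B5-H5 at 1.24 Å (bond order 0.89). 5%: so far, on the mean, the two forming and breaking bonds have come at the saddle point; over 180 steps of the class, computed alike, the median is 11%, and the middle eight tenths run from 4% to 14%: this step lies at the lower edge of that span, within a point of its end. Of these steps the half with a reaction energy of -37.6 kcal/mol or under has its saddle points at a median of 12%, the other half at 9%: 3 points apart, the more downhill half the further along, but step by step the tie is weak (a correlation of -0.23 between reaction energy and progress; short of -0.50): in this class the two halves do not part clearly; this step is of the more downhill half. Taken class by class, 154 classes computed alike: the classes' saddle points lie at a median of 26% in the third with the most downhill median reaction energies (-108.0 kcal/mol to -35.0 kcal/mol), 39% in the middle third, 51% in the third at the uphill end (-10.0 kcal/mol to +38.3 kcal/mol); this step's class, at -37.6 kcal/mol, belongs to the first third; for related steps textbooks know this direction, the more downhill the earlier the saddle point, as the Hammond postulate; inside this step's own class, as said, the halves do not show it. A next step of this step's class has 7 points to allow for around the class's median: eight of ten or more of its steps keep within that.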